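`C=CC[N+:3](=[CH2:8])[O-:2].FC(F)(F)C(F)(F)[CH:7]=[CH2:6]`

What does putting a pentafluoroethyl group on C7 in place of a cyclopropyl group do to this ring-forming step?

Let us begin with the bonds, since both reactions share them. Two new bonds form, C8-C6 and O2-C7. C8-N3 drops to a single bond, and C6-C7 drops to a single bond. Now look at where those atoms sit. In the molecule `C=CC[N+:3](=[CH2:8])[O-:2]`, N3 carries an allyl group and O2, and it is doubly bonded to the methylene carbon C8. That molecule is common to both reactions. In its partner, C6 is the methylene end of the double bond and C7 is the other end, the carbon that bears the varied group. For the pentafluoroethyl member the labelled reaction is `C=CC[N+:3](=[CH2:8])[O-:2].FC(F)(F)C(F)(F)[CH:7]=[CH2:6]>>C=CC[N:3]1[CH2:8][CH2:6][C@@H:7](C(F)(F)C(F)(F)F)[O:2]1`, and for the cyclopropyl member it is `C=CC[N+:3](=[CH2:8])[O-:2].C1CC1[CH:7]=[CH2:6]>>C=CC[N:3]1[CH2:8][CH2:6][C@@H:7](C2CC2)[O:2]1`. Each product holds a ring of five atoms, running N3, C8, C6, C7, O2.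

So the one change stands directly on an atom that gains a bond, and C6, the other alkene carbon, lies next to it. That leaves three questions for us. What happens to the barrier? What happens at the transition state, at O2-C7 and at C8-C6? And where does the step end?

Take the barrier to begin with. Unless something else is named, an energy here is an electronic energy at ωB97M-V/def2-TZVP on geometries from B3LYP-D3(BJ)/def2-SVP in the gas phase, and a barrier is counted from the separated molecules. In the calculation, going from the cyclopropyl member to the pentafluoroethyl member lowers the barrier in electronic energy above the separated molecules at ωB97M-V/def2-TZVP//B3LYP-D3(BJ)/def2-SVP in the gas phase by 2.7 kcal/mol, from 12.8 kcal/mol to 10.1 kcal/mol.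

Next, look at each transition state in turn. The pentafluoroethyl member has an endo transition state, with its reacting atoms in a ring of five atoms. The cyclopropyl member has an endo transition state, also with a ring of five reacting atoms. To compare the bonds we need a measure, and by bond order is meant the Wiberg bond order in the IAO basis, at B3LYP-D3(BJ)/def2-SVP. The group stands on C7. The bond to ask about now is O2-C7, and then C8-C6, at the far end of the alkene. How much of its change has each bond made at the transition state, and how evenly do the two go? The two members are about the same in the mean share of their change in bond order that the two forming bonds have made, the share of its change in bond order that C8-C6 has made, the share of its change in bond order that O2-C7 has made and the synchronicity, all at the transition state.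

Where does the saddle point lie on the path? Here the transition state is early in both members.

And where does the step end, once the ring has closed? The reaction energy in electronic energy between the separate, relaxed molecules of the two sides at ωB97M-V/def2-TZVP//B3LYP-D3(BJ)/def2-SVP in the gas phase for the cyclopropyl member, -35.7 kcal/mol, and that for the pentafluoroethyl member, -36.6 kcal/mol, are about the same.

The calculation also offers a second pair of barriers for these two transition states, for you to set beside the first pair: the barrier in electronic energy above the separated molecules at B3LYP-D3(BJ)/def2-SVP in the gas phase for the cyclopropyl member, 7.4 kcal/mol, is higher than that for the pentafluoroethyl member, 2.6 kcal/mol.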